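`O=[C:3]=[CH:7]F.CC[CH:4]=[O:8]`

The fluorine atom sits on C7, which also carries one hydrogen. C7 is joined by a double bond to C3, and C3 holds a terminal oxygen by another double bond, so this molecule, fluoroethenone, `O=[C:3]=[CH:7]F`, is a cumulated chain of two carbons and an oxygen. C3 itself bears no hydrogen and no further group. The partner is propanal, `CC[CH:4]=[O:8]`. Its carbonyl carbon C4 is double-bonded to O8 and carries one hydrogen and an ethyl group, and O8 bears no other substituent. Fluorine on one molecule and ethyl on the other are thus the two groups that stand on the reacting carbons, apart from the hydrogens.

Two new bonds join the molecules: C7-C4 forms between the fluorine-bearing carbon and the ethyl-bearing carbon, and C3-O8 forms between the central carbon of the chain and the oxygen of propanal. In the same step, C7-C3 drops to a single bond and C4-O8 drops to a single bond. Every atom therefore keeps the neighbours it had and gains one new one, apart from the substituents, which gain none.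

The product, `CC[C@@H:4]1[C@@H:7](F)[C:3](=O)[O:8]1`, contains a four-membered ring of three carbons and one oxygen. Going round that ring, C3 is bonded to C7, C7 to C4, C4 to O8, and O8 back to C3. The fluorine and its hydrogen remain on C7, now a saturated ring carbon between C3 and C4. The ethyl group and its hydrogen remain on C4, which is now bonded to O8. The terminal oxygen remains on C3 as a carbonyl group outside the ring, and with O8 it makes up a cyclic ester. Fluorine and ethyl end up on adjacent ring carbons, and C4 and C7 each carry four different groups, with their configurations specified in the drawn product.

As drawn, this reaction is a [2+2] cycloaddition of a ketene with a carbonyl compound to a beta-lactone; a card of that class is counted over 30 such reactions that we have computed ourselves, each with a path that joins its two ends; all of them pair a monosubstituted ketene with an aliphatic aldehyde, and have 7 to 9 non-hydrogen atoms in all. Energies are electronic energies at ωB97M-V/def2-TZVP//B3LYP-D3(BJ)/def2-SVP in the gas phase; a barrier counts from the separated molecules. Eight of ten barriers of the card lie between 11.7 kcal/mol and 23.1 kcal/mol; the median is 18.2 kcal/mol. As an estimate for a member left out, the median of the others has a mean absolute error of 3.0 kcal/mol; for 50% of the members it lies within two kcal/mol. The card's estimate for this reaction, made without it, comes to 18.3 kcal/mol. Computed for this reaction itself, the barrier is 11.8 kcal/mol. That lies at the lower edge of the span of the card's middle eight tenths. The estimate came out 6.5 kcal/mol too high, a miss larger than the card's mean error of 3.0 kcal/mol. At the saddle point, C7-C4 measures 2.32 Å to 2.46 Å in eight of ten of the card's reactions, 2.39 Å by the card's estimate and 2.45 Å in the calculation; C3-O8 measures 1.59 Å to 1.80 Å in eight of ten of the card's reactions, 1.73 Å by the card's estimate and 1.79 Å in the calculation. As judged by how far its bonds have changed, the saddle point is early.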